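The heavy atoms of the bonds to be made and broken carry their labels in the reaction as drawn: `[H]/N=C1/CC[CH2:5][CH2:2][O:7]1>>[H]/N=C(/CC[CH3:5])[O+:7]=[CH-:2]`. A class means here the same pattern of bonds that form, break or change their order, between the same elements; its members are steps of two public data sets, computed anew.

Two bonds break, C2-H2 and C5-C2, and one forms, C5-H2, and C2-O7 rises to a double bond in the same step. The reactant is a six-membered ring of five carbons and one oxygen, O7. One of the ring carbons is an imine carbon: it is bonded to O7 on one side and to a methylene group on the other, and it carries a double bond out of the ring to a nitrogen that bears one hydrogen. Counting round the ring from that carbon, there are two methylene groups, then C5, then C2, and C2 is bonded back to O7. C5 and C2 are methylene groups as well. C2 bears H2 and one further hydrogen, and its other two bonds go to C5 and O7. C5 bears two hydrogens and is bonded to C2 and to the methylene group next along the ring. H2 passes from C2 to C5, the two carbons of the bond that breaks. At the saddle point H2, C2 and C5 form a three-membered ring, and C2-O7 lies outside it.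

The product is an open chain. The imine carbon keeps its double bond to nitrogen and its bond to O7, and its other substituent is now a propyl chain that ends in C5, a methyl group holding the former H2. O7 carries a formal positive charge and a double bond to C2. C2 has one hydrogen left and a formal negative charge.

Counted from the minimum at the reactant end of the path: electronic energies, gas phase, geometries from B3LYP-D3(BJ)/def2-SVP throughout. -0.6 kcal/mol: by so much this step's barrier moves from M06-2X/def2-TZVP, 94.9 kcal/mol, to ωB97M-V/def2-TZVP, 94.3 kcal/mol. Of its class 223 steps are computed alike: for them that move has a median of -0.8 kcal/mol, and eight of ten lie between -2.2 kcal/mol and -0.2 kcal/mol: this step lies inside that span. Add the class's median to a barrier at M06-2X/def2-TZVP: in eight of ten or more of these steps the sum lay within 1.4 kcal/mol of the barrier at ωB97M-V/def2-TZVP; on a next step of the class allow for as much. On this step itself 94.9 kcal/mol with the median added gives 94.1 kcal/mol, 0.2 kcal/mol from the 94.3 kcal/mol at ωB97M-V/def2-TZVP: within that allowance; without the median added the miss is 0.6 kcal/mol; this step is itself among the 223 steps counted.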